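In `Clc1ccccc1C[C:8]#[CH:7].C1CO[BH:6]O1>>Clc1ccccc1C/[CH:8]=[CH:7]/[B:6]1OCCO1`, C7 is the end carbon of a carbon-carbon triple bond and carries one hydrogen, while C8, the inner carbon of that bond, carries a methylene group; B6 carries H6 and two ring oxygens. As drawn, from left to right, this step is a hydroboration of an alkyne by a free monomeric borane, boron and hydrogen adding to one side over four centres. The alkyne partner is a benzene ring with two neighbouring substituents: a chlorine atom on one ring carbon and, on the carbon next to it, the methylene group that links the ring to C8. The borane is a five-membered ring made of B6, two oxygens and two methylene carbons, and H6 is the one hydrogen on boron. The right side holds a single molecule, an alkene with the boron ring on the end carbon of its chain. Two bonds are new on the product side: C7-B6 joins the end carbon of the former alkyne to boron, and C8-H6 puts a hydrogen on the inner carbon. One bond is gone: B6-H6, with H6 passing from B6 to C8. C7-C8, a triple bond on the left, stands as a double bond on the right. In the product, C7 bears B6, its own hydrogen and C8, and C8 bears the former H6, the methylene group and C7. The neighbours of boron there are C7 and the two ring oxygens. The drawing marks the double bond as trans, with the boron ring and the methylene group on opposite sides of C7-C8, and H6 on the same side as B6. One set of geometries, optimised at B3LYP-D3(BJ)/def2-SVP, serves both levels; the energies are electronic, in the gas phase; each reaction energy is taken between the separate, relaxed molecules of the two sides. For this step the calculation gives a reaction energy of -52.8 kcal/mol at B3LYP-D3(BJ)/def2-SVP and of -48.3 kcal/mol at B3LYP-D3(BJ)/def2-TZVP: a shift of +4.5 kcal/mol. Within the class, over 155 counted steps, shifts run from +4.1 kcal/mol to +5.4 kcal/mol in eight cases of ten, with a median of +4.6 kcal/mol; this step, one of those counted, lies inside that span. As to a further step of the class, add 4.6 kcal/mol to its reaction energy at B3LYP-D3(BJ)/def2-SVP to estimate the one at B3LYP-D3(BJ)/def2-TZVP, give or take 0.8 kcal/mol (how far that span reaches from its median); it is the shift's spread that the margin measures: how near either level comes to the true value is another matter. Worked on this step, -52.8 kcal/mol plus 4.6 kcal/mol makes -48.2 kcal/mol; the calculation at B3LYP-D3(BJ)/def2-TZVP has -48.3 kcal/mol; the two values lie 0.1 kcal/mol apart, inside the margin; taken over unchanged, the value at B3LYP-D3(BJ)/def2-SVP would lie 4.5 kcal/mol from the one at B3LYP-D3(BJ)/def2-TZVP.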